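What barrier does the step `CN(C)C(=O)[C@@H:4](C)[CH2:6][N+:5](C)(C)[O-:2]>>CN(C)C(=O)[C:4](C)=[CH2:6].C[N:5](C)[OH:2]` have, and what does it say for a next step of its class?

In the reactant `C[C@@H:4]([CH2:6][N+:5](C)(C)[O-:2])C(=O)N(C)C`, C4 is a stereocentre as drawn and carries a methyl group, a dimethylamide group and the hydrogen H4. Its neighbour C6 is a methylene carbon joined to N5, which bears two methyl groups, the oxygen O2 and a formal positive charge; O2 bears the formal negative charge. The step drawn here, read from left to right, is a Cope elimination. As drawn, H4-C4 breaks, H4-O2 forms and C6-N5 breaks, and the one molecule parts into two. C4-C6 rises to a double bond. In `[CH2:6]=[C:4](C)C(=O)N(C)C`, C4 now bears the methyl and dimethylamide groups beside that double bond, and C6 is a methylene end. In `C[N:5](C)[OH:2]`, N5 is a neutral nitrogen, and O2 now bears the former H4.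

Counted from the reactant at its lowest located minimum: electronic energies, gas phase, geometries from B3LYP-D3(BJ)/def2-SVP throughout. The barrier of this step: 17.7 kcal/mol at B3LYP-D3(BJ)/def2-SVP; 21.6 kcal/mol at B3LYP-D3(BJ)/def2-TZVP; the move, +3.9 kcal/mol. Of its class 58 steps are computed alike: for them that move has a median of +2.9 kcal/mol, and eight of ten lie between +1.7 kcal/mol and +3.7 kcal/mol: this step lies over the upper end of that span. The rule to carry over to a next step of this class computed alike: barrier at B3LYP-D3(BJ)/def2-SVP plus the class's median gives the barrier at B3LYP-D3(BJ)/def2-TZVP, within 1.2 kcal/mol for eight of ten or more of the steps counted. This step's own two misses: 3.9 kcal/mol with nothing added, 1.0 kcal/mol with the median added (20.6 kcal/mol against 21.6 kcal/mol); the second is within the allowance; the allowance is the longer of the span's two sides from the median, so a step beyond the end nearer the median can still lie within the allowance. This step is itself among the 58 steps counted.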